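`CO[C:5]1=[C:9](OC)[C@@H:8](F)[C:4]1=O`

Methoxy groups sit on both alkene carbons of the ring, C5 and C9; C8 is a stereocentre bearing fluorine and one hydrogen, and C4 is the carbonyl carbon, in the reaction `CO[C:5]1=[C:9](OC)[C@@H:8](F)[C:4]1=O>>CO[C:5](/[C:9](OC)=[CH:8]/F)=[C:4]=O`. The step drawn here, read from left to right, is an electrocyclic ring opening of a cyclobutenone to a vinylketene. The reactant `CO[C:5]1=[C:9](OC)[C@@H:8](F)[C:4]1=O` has a four-membered ring that runs C4, C5, C9, C8, and the single bond C4-C8 joins the carbonyl carbon to the fluorine-bearing carbon. C4-C8 breaks, and the ring is lost. C5-C9 drops to a single bond. C4-C5 rises to a double bond. C9-C8 rises to a double bond. In the open-chain product `CO[C:5](=[C:4]=O)/[C:9](=[CH:8]/F)OC`, C4 bears two double bonds, one to its oxygen and one to C5, and stands as the central carbon of the ketene. C8 is now the alkene end bearing fluorine and hydrogen, and as drawn the fluorine and C5 lie on opposite sides of the new C9-C8 double bond. Barriers from the minimum at the reactant end of the path, in electronic energy, in the gas phase, on geometries optimised at B3LYP-D3(BJ)/def2-SVP. The barrier of this step: 31.3 kcal/mol at M06-2X/def2-TZVP; 31.8 kcal/mol at ωB97M-V/def2-TZVP; the move, +0.5 kcal/mol. Eight of ten of the 96 steps of its class computed alike show a move between +0.6 kcal/mol and +1.5 kcal/mol, with a median of +0.9 kcal/mol: this step lies under the lower end of that span. Add the class's median to a barrier at M06-2X/def2-TZVP: in eight of ten or more of these steps the sum lay within 0.6 kcal/mol of the barrier at ωB97M-V/def2-TZVP; on a next step of the class allow for as much. Taken as it is, this step's barrier at M06-2X/def2-TZVP misses the one at ωB97M-V/def2-TZVP by 0.5 kcal/mol; the sum with the median, 32.2 kcal/mol, is 0.4 kcal/mol off, within the allowance; the allowance is the longer of the span's two sides from the median, so a step beyond the end nearer the median can still lie within the allowance. This step is one of the 96 steps counted.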